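The forecaster had before it only the drawn structures, the list of bonds that change, and the question asked; no energy, no distance and no bond order of the calculation was available to it. The structures themselves say a good deal. The reactant `[NH2+]=[C-:9][O:7]/[CH:8]=[CH:5]/O` carries a divalent carbon, C9, drawn with a formal negative charge next to a positively charged nitrogen. C9 is joined through O7 to C8, and C8 is doubly bonded to C5, which bears a hydroxy group and the hydrogen H5. The products are `N[CH:9]=[O:7]` and `O[C:5]#[CH:8]`. To get there, C9-H5 forms, H5-C5 breaks and O7-C8 breaks. The reacting atoms C9, O7, C8, C5 and H5 make up a ring of five atoms at the transition state.

From these structures the forecaster reasoned that C9 would act as an internal base and take H5 from C5. It expected the conversion of the divalent carbon into a carbonyl carbon to pull the step forward strongly. Against this, the forecaster argued that a vinylic hydrogen should be hard to remove, and that the small cyclic array would add a cost of its own. It thought that the hydroxy group on C5 would slightly disfavour negative character at C8. Weighing pull against cost, the forecaster guessed a barrier of middling height. For the geometry, the forecaster reasoned that the ring would keep both partial bonds to H5 alike in length. It expected the forming bond to be slightly the longer of the two, and it guessed a central transition state.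

The geometry of the saddle point comes first. In the reactant the hydrogen is bound normally, with an H5-C5 distance of 1.09 Å at the reactant end of the path. The optimised saddle point shows a C9-H5 distance of 1.44 Å at the transition state. On this distance, the forecast of 1.40 Å for C9-H5 was 0.04 Å too short, which counts as a hit. The bond that H5 is leaving is found as an H5-C5 distance of 1.37 Å. The forecast of 1.30 Å for H5-C5 was 0.07 Å too short, which counts as a hit. The third bond of the ring has been stretched as well: the computed structures have an O7-C8 distance of 1.39 Å at the reactant end of the path and an O7-C8 distance of 1.89 Å at the transition state. The saddle point carries a single imaginary frequency of 1235i cm-1, and of the stretching of the three forming and breaking bonds in the imaginary mode, H5-C5 makes up 54%.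

How far each bond has come is a question for bond orders; the charges are IAO charges and the bond orders are of Wiberg's kind, in the IAO basis, at B3LYP-D3(BJ)/def2-SVP. By that count, C9-H5 has made 51% of its change in bond order at the transition state, and H5-C5 has made 52% of its change in bond order. For the carbon-oxygen bond, O7-C8 has made 53% of its change in bond order. The analysis also yields a synchronicity of 0.99 at the transition state. As to where the saddle point lies on the path, the blind forecast that the transition state would be central holds: the saddle point is central.

The energy remains. By way of convention, what follows is electronic energy at M06-2X/def2-TZVP on geometries from B3LYP-D3(BJ)/def2-SVP in the gas phase wherever nothing else is named, with each barrier counted from the minimum at the reactant end of the path. Between the two ends the calculation finds a -7.1 kcal/mol reaction energy in electronic energy between the minima at the two ends of the path at M06-2X/def2-TZVP//B3LYP-D3(BJ)/def2-SVP in the gas phase. The geometry level itself gives a 41.1 kcal/mol barrier in electronic energy above the minimum at the reactant end of the path at B3LYP-D3(BJ)/def2-SVP in the gas phase. A second single-point method returns a 46.5 kcal/mol barrier in electronic energy above the minimum at the reactant end of the path at ωB97M-V/def2-TZVP//B3LYP-D3(BJ)/def2-SVP in the gas phase. The value to which the blind estimate refers is a 47.6 kcal/mol barrier in electronic energy above the minimum at the reactant end of the path at M06-2X/def2-TZVP//B3LYP-D3(BJ)/def2-SVP in the gas phase. Set against it, the blind forecast of 28.0 kcal/mol for the barrier in electronic energy above the minimum at the reactant end of the path at M06-2X/def2-TZVP//B3LYP-D3(BJ)/def2-SVP in the gas phase was 19.6 kcal/mol too low.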